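The isopropyl member: `CC(C)[C:5]([O:7][CH2:3][CH:9]=[CH2:6])=[S:1]>>CC(C)[C:5](=[O:7])[S:1][CH2:6][CH:9]=[CH2:3]`

The cyano member: `N#C[C:5]([O:7][CH2:3][CH:9]=[CH2:6])=[S:1]>>N#C[C:5](=[O:7])[S:1][CH2:6][CH:9]=[CH2:3]`

As drawn, from left to right, either reaction is a [3,3] rearrangement of an O-allylic thiono compound to the S-allylic thiolo compound, drawn as one step.

Both reactions share the same core. C5 carries a double bond to S1 and a single bond to O7, and O7 carries an allyl chain of C3, C9 and C6, attached through C3, with its double bond between C9 and C6. In the same step, S1-C6 forms and O7-C3 breaks. C5-O7 rises to a double bond and S1-C5 drops to a single bond, while C3-C9 rises to a double bond and C9-C6 drops to a single bond. The one group changed is the group on C5: isopropyl in the isopropyl member, cyano in the cyano member. C5 is an end of neither the forming nor the breaking bond, and it stands next to S1 and O7, the atoms at which those bonds change. Each product is a thiolo compound, with the allyl chain on S1 through C6 and the varied group still on C5.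

All barriers here are electronic energies in the gas phase; the energies at both levels rest on the geometries optimised at B3LYP-D3(BJ)/def2-SVP; no lower barrier is named where the two lie within 1.0 kcal/mol; either member's barrier starts from the reactant at its lowest located minimum.

At B3LYP-D3(BJ)/def2-SVP one finds a barrier of 27.6 kcal/mol for the isopropyl member and of 25.7 kcal/mol for the cyano member: the cyano member has the lower one, by 1.9 kcal/mol.

For the isopropyl member the barrier at ωB97M-V/def2-TZVP is 32.9 kcal/mol, for the cyano member it is 30.1 kcal/mol: the cyano member has the lower one, by 2.8 kcal/mol.

With the change of level the isopropyl member's barrier moves by +5.3 kcal/mol and the cyano member's by +4.4 kcal/mol; taken as the cyano member's barrier less the isopropyl member's, the gap is -1.9 kcal/mol at B3LYP-D3(BJ)/def2-SVP and -2.8 kcal/mol at ωB97M-V/def2-TZVP, a move of 0.9 kcal/mol.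

Among 143 counted pairs that 121 reactions of the class form, a barrier's move has a median size of 5.1 kcal/mol, a gap's move one of 0.4 kcal/mol, and eight of ten gaps move by no more than 0.8 kcal/mol; where the gap is called at B3LYP-D3(BJ)/def2-SVP, in 79 pairs, the order holds at ωB97M-V/def2-TZVP in 68, turns in none and is too close to call in 11; this pair is one of those counted.

Where a further pair of the class comes in, the gap at B3LYP-D3(BJ)/def2-SVP stands for the gap at ωB97M-V/def2-TZVP, give or take 0.8 kcal/mol in eight cases of ten; against a gap's 0.4 kcal/mol, a barrier's own median move is 5.1 kcal/mol: twice as much or more; how true either level is lies outside these numbers.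

Here the gap moves by 0.9 kcal/mol and so lies beyond the 0.8 kcal/mol that eight of ten keep; the pair's order holds: the cyano member has the lower barrier at B3LYP-D3(BJ)/def2-SVP and at ωB97M-V/def2-TZVP.

How often such an estimate holds was counted on some computed cases of the class; for further cases it may hold less often.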